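Look at the two molecules before you think about any energy. The diene is `C/[CH:1]=[CH:2]/[CH:8]=[CH2:5]`: a methyl group sits on C1, C1 is double-bonded to C2, C2 is joined to C8, and C8 is double-bonded to the unsubstituted methylene end C5. Its partner is `O=[N+]([O-])[CH:7]=[CH2:4]`: the nitro group sits on C7, and C4 is a plain methylene end.

What has to happen to reach `C[C@H:1]1[CH:2]=[CH:8][CH2:5][C@@H:7]([N+](=O)[O-])[CH2:4]1`? Two bonds form. C5-C7 closes between the bare end of the diene and the carbon that bears the nitro group. C1-C4 closes between the methyl-bearing carbon and the bare end of the alkene. Inside the diene, C5-C8 drops to a single bond, and C2-C1 drops to a single bond. Between them, C8-C2 rises to a double bond. In the alkene, C7-C4 drops to a single bond. The product as drawn is a ring of six carbons, with the methyl group on C1 and the nitro group on C7, each next to C4.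

And the saddle point? There the reacting atoms form a ring of six atoms, and its shape is endo. This structure, and the minima on both sides of it, were optimised at B3LYP-D3(BJ)/def2-SVP; every other level you will hear about takes those structures as they stand.

Now the questions. How high is the climb, and what does the reaction energy come to? What becomes of both numbers when a different level evaluates them? You need a convention for that: energies are given in electronic energy at B3LYP-D3(BJ)/def2-SVP in the gas phase, unless something else is named, and a barrier is counted from the separated molecules.

At the geometry's own level you get an 8.4 kcal/mol barrier in electronic energy above the separated molecules at B3LYP-D3(BJ)/def2-SVP in the gas phase. Beside it stands a -48.3 kcal/mol reaction energy in electronic energy between the separate, relaxed molecules of the two sides at B3LYP-D3(BJ)/def2-SVP in the gas phase.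

Take the levels one name at a time. What comes of leaving out the D3(BJ) term? The result is an 18.2 kcal/mol barrier in electronic energy above the separated molecules at B3LYP/def2-SVP//B3LYP-D3(BJ)/def2-SVP in the gas phase. As for the shift, set against B3LYP-D3(BJ)/def2-SVP, B3LYP/def2-SVP//B3LYP-D3(BJ)/def2-SVP raises the barrier, counted from the separated molecules, by 9.8 kcal/mol, both in electronic energy in the gas phase. The reaction energy appears as a -40.7 kcal/mol reaction energy in electronic energy between the separate, relaxed molecules of the two sides at B3LYP/def2-SVP//B3LYP-D3(BJ)/def2-SVP in the gas phase.

Next, the two levels built on the second name. With the same basis set as before, the calculation finds a 6.6 kcal/mol barrier in electronic energy above the separated molecules at PBE0-D3(BJ)/def2-SVP//B3LYP-D3(BJ)/def2-SVP in the gas phase. Here set against B3LYP-D3(BJ)/def2-SVP, PBE0-D3(BJ)/def2-SVP//B3LYP-D3(BJ)/def2-SVP lowers the barrier, counted from the separated molecules, by 1.8 kcal/mol, both in electronic energy in the gas phase. With the other basis set you have a 9.7 kcal/mol barrier in electronic energy above the separated molecules at PBE0-D3(BJ)/def2-TZVP//B3LYP-D3(BJ)/def2-SVP in the gas phase. In this case set against B3LYP-D3(BJ)/def2-SVP, PBE0-D3(BJ)/def2-TZVP//B3LYP-D3(BJ)/def2-SVP raises the barrier, counted from the separated molecules, by 1.3 kcal/mol, both in electronic energy in the gas phase.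

Then the third name, again in both basis sets. For one of them, set against B3LYP-D3(BJ)/def2-SVP, ωB97X-D/def2-SVP//B3LYP-D3(BJ)/def2-SVP raises the barrier, counted from the separated molecules, by 4.0 kcal/mol, both in electronic energy in the gas phase. For the other, set against B3LYP-D3(BJ)/def2-SVP, ωB97X-D/def2-TZVP//B3LYP-D3(BJ)/def2-SVP raises the barrier, counted from the separated molecules, by 7.9 kcal/mol, both in electronic energy in the gas phase.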